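A: The bonds to make and break stand in `C[C:2]#[N+:5][N-:6]/[C:4](C)=[C:9](/Oc1ccccc1)[CH3:10]>>C/[CH:2]=[N:5]/[N:6]=[C:4](/C)[C:9](Oc1ccccc1)=[CH2:10]`: H10-C10 breaks and H10-C2 forms.

B: Read me the left side. Where does H10 sit, and what lies between it and C2?

A: H10 sits on C10, a methyl carbon attached to C9. C9 bears the phenoxy group and is double-bonded to C4, which carries a methyl group and N6. N6 has the formal minus charge and is joined to N5, which has the formal plus charge. N5 is triply bonded to C2, and C2 carries a methyl group of its own.

B: That puts C10 and C2 at opposite ends of a chain.

A: Yes, the chain runs C10, C9, C4, N6, N5, C2, and H10 passes from one end of it to the other.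

B: What else differs on the right side?

A: Drawn there, C10 is a methylene end. C10-C9 rises to a double bond, C9-C4 drops to a single bond, C4-N6 rises to a double bond, and a double bond joins N5 and C2. C2 carries the former H10 and keeps its methyl group, and the phenoxy group stays on C9.

B: What is this step called?

A: The step drawn here, read from left to right, is a [1,6] shift of hydrogen from a methyl group, cis to the dipole on the far carbon of the vinyl group, to the nitrile carbon of an N-vinyl nitrile imine, giving an azine. This shift is one of two rival steps of this nitrile imine, and this calculation does not show it to beat the other, ring closure to a 4H-pyrazole.

B: Now the path itself. On what terms do we read it?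

A: Energies are given in electronic energy at B3LYP-D3(BJ)/def2-SVP in the gas phase and a barrier is counted from the minimum at the reactant end of the path, unless something else is named. By bond order is meant the Wiberg bond order in the IAO basis.

B: What are H10-C2 and H10-C10 near the start of the stretch?

A: Once 4% of the stretch of the path in which the bonds change lies behind, the electronic energy at B3LYP-D3(BJ)/def2-SVP in the gas phase has come to 8.2 kcal/mol above the minimum at the reactant end of the path; H10-C2 measures 2.01 Å (bond order 0.05), H10-C10 measures 1.11 Å (0.89).

B: Where does the transition state lie?

A: The transition state comes at 52% of the stretch of the path in which the bonds change. Judged by how far the bond changes have come at the transition state, 45% on average (under 40% early, over 60% late), the transition state is central; the per cent of the stretch says where it lies on the way, which is another measure.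

B: How high is it?

A: The path carries a barrier of 17.8 kcal/mol at B3LYP-D3(BJ)/def2-SVP in the gas phase, in electronic energy, above the minimum at the reactant end of the path. Beside it stands a barrier of 20.8 kcal/mol at ωB97M-V/def2-TZVP//B3LYP-D3(BJ)/def2-SVP in the gas phase, in electronic energy, above the minimum at the reactant end of the path.

B: And H10-C2 and H10-C10 near the top?

A: Once 50% of the stretch of the path in which the bonds change lies behind, the electronic energy at B3LYP-D3(BJ)/def2-SVP in the gas phase has come to 17.6 kcal/mol above the minimum at the reactant end of the path; H10-C2 measures 1.45 Å (bond order 0.36), H10-C10 measures 1.29 Å (0.57). At 50% of that stretch the path is not yet at its end: the energy there lies 42.2 kcal/mol above the minimum at the product end of the path. The step has a -24.6 kcal/mol reaction energy at B3LYP-D3(BJ)/def2-SVP in the gas phase, in electronic energy, between the minima at the two ends of the path.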